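The drawing `C[CH:6]=O.C/[C:7](O)=[C:4](/N)O>>C[C:6](=O)[C:7](C)(O)[CH:4](N)O` puts a methyl group, a carbonyl oxygen and the hydrogen H6 on C6 of acetaldehyde; the other molecule is an alkene with a methyl group and a hydroxyl group on C7, and an amino group and a second hydroxyl group on C4. The steps classed with this one are steps that start from two molecules, taken from a public data set and computed anew; they share one pattern of bonds with it: a carbon-carbon bond forms, a carbon-hydrogen bond forms, a carbon-hydrogen bond breaks and a carbon-carbon double bond becomes a single bond. For the class it counts which bonds change and which of them share an atom, nothing else in the molecules; no member has more than 10 non-hydrogen atoms. C4 and C7 are joined by the double bond, and neither of them carries a hydrogen as drawn. H6 is the aldehyde hydrogen, the one hydrogen on the carbonyl carbon C6. In this step the C6-H6 bond breaks and the C4-H6 bond forms. The new C7-C6 bond joins the two molecules into one, and C4-C7 drops to a single bond. At the saddle point the reacting atoms C4, C7, C6 and H6 form a ring of four atoms. In the product C6 is a ketone carbon attached to C7. C7 now bears four groups: methyl, hydroxyl, C6 and C4. C4 bears the former H6 beside its amino and hydroxyl groups. Both barriers are electronic energies in the gas phase, counted from the separated molecules, on geometries from B3LYP-D3(BJ)/def2-SVP. The barrier of this step: 20.6 kcal/mol at B3LYP-D3(BJ)/def2-SVP; 26.4 kcal/mol at ωB97M-V/def2-TZVP; the move, +5.8 kcal/mol. Over 86 steps of the class, computed alike, that change has a median of +3.6 kcal/mol; its middle eight tenths run from +1.1 kcal/mol to +5.8 kcal/mol: this step lies at the upper edge of that span. The barrier at B3LYP-D3(BJ)/def2-SVP with the class's median added came within 2.5 kcal/mol of the barrier at ωB97M-V/def2-TZVP in eight of ten or more of these steps: allow for as much on a next step of the class. Left as it stands, this step's 20.6 kcal/mol at B3LYP-D3(BJ)/def2-SVP lies 5.8 kcal/mol from its barrier at ωB97M-V/def2-TZVP; the sum with the median, 24.2 kcal/mol, is 2.2 kcal/mol off, within the allowance. This step is itself among the 86 steps counted.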